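How far does the barrier of this rearrangement shift from one set of surroundings to another?

Start with the groups that sit on the reacting atoms, in the reaction as drawn: `CN(C)/[CH:7]=[CH:4]/[O:1][CH2:2]/[CH:8]=[CH:6]\C>>CN(C)[C@H:7]([C@H:6](C)[CH:8]=[CH2:2])[CH:4]=[O:1]`. On the left, C7 carries the dimethylamino group and one hydrogen, and a double bond joins it to C4. C4 carries one hydrogen and is bonded to O1, the ether oxygen. O1 links on to C2, a methylene carbon, and C2 is bonded to C8. A second double bond joins C8 to C6, and C6 carries one hydrogen and the methyl group. So the reactant holds an open chain running from C7 to C6, with the dimethylamino group at one end and the methyl group at the other.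

Now hold the two ends of that chain against the right-hand side. Nothing is added or lost: both sides contain the same atoms, so this is a rearrangement of one molecule. In the product C7 is bonded to C6, and C7-C6 is a new bond. O1-C2 breaks. C4-O1 rises to a double bond, which gives the aldehyde group, and C7-C4 drops to a single bond. At the other end of the chain, C2-C8 rises to a double bond, C2 becomes the methylene end of a vinyl group, and C8-C6 drops to a single bond. C7 now bears the dimethylamino group, the aldehyde group and C6, while C6 bears the methyl group, the vinyl group and C7. Both C7 and C6 are stereocentres as drawn. At the saddle point the reacting atoms C7, C4, O1, C2, C8 and C6 form a ring of six atoms, in a chair shape.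

No structure was relaxed in a solvent: each number there rests on single points at the gas-phase geometries and is set against the gas phase; energies are electronic, at B3LYP-D3(BJ)/def2-SVP, the barrier counted from the minimum at the reactant end of the path; 0.5 kcal/mol or less counts as about the same. The calculation finds a barrier of 21.9 kcal/mol in the gas phase for this rearrangement. The conductor-like model lowers the barrier by 1.7 kcal/mol in acetonitrile and lowers it by 0.8 kcal/mol in toluene. SMD lowers the barrier by 0.8 kcal/mol in acetonitrile and lowers it by 0.3 kcal/mol in toluene: the second counts as about the same as in the gas phase. Between the conductor-like model and SMD the barrier differs most for acetonitrile: by 0.9 kcal/mol, SMD's being the higher. Charges are IAO charges. The labelled atoms are C7, C4, O1, C2, C8 and C6 as drawn: at them C7-C6 forms, O1-C2 breaks, C4-O1 and C2-C8 each rise to a double bond, and C7-C4 and C8-C6 each drop to a single bond. The labelled atoms bear 0.21 e more charge, whatever its sign, at the transition state than at the reactant end of the path. Of every 100 steps computed alike whose labelled atoms bear over 0.10 e more charge, signs aside, at the transition state, acetonitrile in the conductor-like model lowers the barrier in 73, leaves it about the same in 20 and raises it in 7: this step is one of the 73 with the lower barrier; in SMD acetonitrile lowers this step's barrier. This step's gas-phase barrier is better taken from ωB97M-V/def2-TZVP, which on the same geometries gives 30.1 kcal/mol.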